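Here is today's case, and I want you to read it slowly: `N=[C:7]=[CH2:9].[H]/N=C(\C)[CH:1](C)[NH2:8]>>[H]/N=[CH:7]/[CH3:9].[H]/N=C(C)/[C:1](C)=[N:8]\[H]`. The forecaster thought at once of one cyclic motion that would carry two hydrogens across from one molecule to the other. Let us fix the names: partner A is `[H]/N=C(\C)[CH:1](C)[NH2:8]`, which bears C1, H1, H8 and N8, and partner B is `[CH2:9]=[C:7]=N`, which bears C7 and C9.

Now read the structures with me. H1 sits on C1 and H8 sits on N8, both in partner A. In partner B, C7 is the central carbon of the cumulated chain, and C9 is its methylene end. C7-H1 and C9-H8 form, while C1-H1 and N8-H8 break. On the way, C1-N8 rises to a double bond and C9-C7 drops to a single bond. Can you see the ring? Follow C1, H1, C7, C9, H8 and N8, and you are back at C1: the reacting atoms form a ring of six atoms at the transition state.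

What would somebody make of this with structures alone? The forecaster reasoned that C7 should accept H1 as a hydride-like hydrogen, and that C9 should accept H8 as a proton-like one. The forecaster argued that breaking two bonds to hydrogen in one cyclic motion should cost more than a simple proton transfer would. It expected the cost to stay below that of a dihydrogen transfer to an unactivated alkene. The forecaster guessed a figure for the barrier between those two limits. The forecaster expected both hydrogens to stand roughly midway at the saddle point. It guessed one length for the stretched C1-H1 and one for the forming C9-H8. It judged the transition state to be central.

Turn now to the calculation. How high is the climb? Barriers are counted from the separated molecules; unless something else is named they are given in electronic energy, in the gas phase, at ωB97M-V/def2-TZVP//B3LYP-D3(BJ)/def2-SVP. Between the two sides of the reaction lies a -12.3 kcal/mol reaction energy in electronic energy between the separate, relaxed molecules of the two sides at ωB97M-V/def2-TZVP//B3LYP-D3(BJ)/def2-SVP in the gas phase. Now the climb itself. Keeping the structures of the saddle point and of the minima on both sides as B3LYP-D3(BJ)/def2-SVP gave them, the barrier in electronic energy above the separated molecules in the gas phase is 36.7 kcal/mol at B3LYP-D3(BJ)/def2-SVP, 48.9 kcal/mol at M06-2X/def2-TZVP and 48.3 kcal/mol at ωB97M-V/def2-TZVP. The blind forecast of 30.0 kcal/mol for the barrier in electronic energy above the separated molecules at ωB97M-V/def2-TZVP//B3LYP-D3(BJ)/def2-SVP in the gas phase came out 18.3 kcal/mol too low.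

What does reaching the saddle point cost each molecule? The electronic distortion energy of partner B at B3LYP-D3(BJ)/def2-SVP in the gas phase, 21.0 kcal/mol, is smaller than that of partner A, 53.5 kcal/mol. Against that cost stands an electronic interaction energy of -37.9 kcal/mol between the two distorted partners at the transition state at B3LYP-D3(BJ)/def2-SVP in the gas phase. And the orbitals of the two separate partners? The gap from the HOMO of partner A to the LUMO of partner B at B3LYP-D3(BJ)/def2-SVP, 6.4 eV, is smaller than the gap from the HOMO of partner B to the LUMO of partner A at B3LYP-D3(BJ)/def2-SVP, 6.7 eV.

Next, the geometry, bond by bond. Take the bond that H1 leaves. The path opens with a C1-H1 distance of 1.11 Å at the reactant end of the path and arrives at a C1-H1 distance of 1.28 Å at the transition state. The forecast of 1.38 Å for C1-H1 came out 0.10 Å too long, which counts as a hit.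

Now look at the carbon that receives H8. The path passes through a C9-H8 distance of 1.37 Å and closes with a C9-H8 distance of 1.10 Å at the product end of the path. On this bond, the blind forecast of 1.40 Å for C9-H8 at the transition state came out 0.03 Å too long, which counts as a hit.

Two of the four bonds remain. The saddle point also holds a C7-H1 distance of 1.42 Å and an N8-H8 distance of 1.34 Å.

How far has each bond come, then? The bond orders are of Wiberg's kind, in the IAO basis and the charges are IAO charges, at B3LYP-D3(BJ)/def2-SVP. For the two bonds that break, the bond order of C1-H1 at the transition state, 0.54, is larger than that of N8-H8, 0.43. For the two that form, the bond order of C9-H8 at the transition state, 0.49, is larger than that of C7-H1, 0.38. On average the four forming and breaking bonds stand at 47% of their change in bond order at the transition state. The whole motion has a synchronicity of 0.91 at the transition state, and the path has a single stage. The blind forecast that the transition state would be central holds: the transition state is central.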